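We put the two molecules on the board and read what sits on the reacting atoms. On the left we have `CC(=O)/[CH:2]=[N+:3](/C)[O-:8]`. C2 carries one hydrogen and an acetyl group, and a double bond joins it to N3. N3 carries a methyl group and O8, and the drawing gives N3 a formal plus charge and O8 a formal minus charge. Beside it we have `CO[C:9](C)=[CH2:6]`. Here C9 carries a methoxy group and a methyl group, and its double bond runs to C6, a methylene end with two hydrogens.

On the right of the arrow stands `CO[C@:9]1(C)[C@@H:2](C(C)=O)[N:3](C)[O:8][CH2:6]1`. Two bonds form: C2-C9 forms and O8-C6 forms, and C2, N3, O8, C6 and C9 make up a ring of five atoms. In that ring C2 stands between N3 and C9, and C6 stands between C9 and O8. C2-N3 drops to a single bond, and C9-C6 drops to a single bond. C9 keeps its methoxy and methyl groups, C2 keeps its acetyl group, and N3 keeps its methyl group and carries no formal charge any more. The carbon-oxygen double bond of the acetyl group is drawn alike on both sides of the arrow and takes no part in the new ring. The methoxy oxygen likewise stays outside the ring. The transition state we follow is the exo one, with the carbonyl of the acetyl group s-trans to the C2-N3 double bond. Endo and exo go by the alkene's methyl group here, and not by its ether group.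

The step drawn here, read from left to right, is a 1,3-dipolar cycloaddition of a nitrone to an alkene.

Now we walk along the path. Energies are given in electronic energy at B3LYP-D3(BJ)/def2-SVP in the gas phase and a barrier is counted from the complex of the two partners, unless something else is named. Throughout, the charges are IAO charges and the bond orders are of Wiberg's kind, in the IAO basis. How far apart are C2 and C9, and O8 and C6, near the start of the stretch in which the bonds change? 1% of the way along the stretch of the path in which the bonds change, the electronic energy at B3LYP-D3(BJ)/def2-SVP in the gas phase lies 7.0 kcal/mol above the complex of the two partners; C2-C9 measures 2.80 Å (bond order 0.04), O8-C6 measures 2.48 Å (0.06). The path has a single stage.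

Where does the transition state lie? The transition state is reached at 51% of the stretch of the path in which the bonds change. The two forming bonds have made 43% of their change in bond order at the transition state, on average: by that measure (under 40% early, over 60% late) it is central; where it lies on the way, in per cent of the stretch, is another measure.

How high does the climb reach? The step has a barrier that comes to 20.8 kcal/mol above the complex of the two partners, in electronic energy at B3LYP-D3(BJ)/def2-SVP in the gas phase. Beside it stands a barrier that comes to 23.7 kcal/mol above the complex of the two partners, in electronic energy at ωB97M-V/def2-TZVP//B3LYP-D3(BJ)/def2-SVP in the gas phase.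

We return to the two forming bonds, C2-C9 and O8-C6. 50% of the way along the stretch of the path in which the bonds change, the electronic energy at B3LYP-D3(BJ)/def2-SVP in the gas phase lies 20.8 kcal/mol above the complex of the two partners; C2-C9 measures 2.28 Å (bond order 0.33), O8-C6 measures 1.96 Å (0.44). The path goes on beyond the point at 50% of that stretch: the energy there is still 34.9 kcal/mol above the minimum at the product end of the path. The calculation gives a -14.1 kcal/mol reaction energy between the minima at the two ends of the path, in electronic energy at B3LYP-D3(BJ)/def2-SVP in the gas phase. For steps of this kind the more reliable ωB97M-V/def2-TZVP puts the reaction energy about 7 kcal/mol lower than B3LYP-D3(BJ)/def2-SVP does, which would make it about -21 kcal/mol for this step.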